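`c1c[n:7][c:3]([N:5]=[N+:2]=[N-:8])o1>>c1c[n:7]2[n:8][n:2][n:5][c:3]2o1`

`Clc1co[c:3]([N:5]=[N+:2]=[N-:8])[n:7]1>>Clc1co[c:3]2[n:5][n:2][n:8][n:7]12`

The pair shown is made of two reactions of a single class: each time, from left to right as drawn, an azide-tetrazole ring closure.

Both reactions begin with an azide chain of N5, N2 and N8, attached through N5 to C3 of a five-membered ring; C3 is bonded to the ring oxygen and to N7. In the hydrogen member and in the chloro member alike, the left-hand side is this open azide on its single ring. The right-hand side is a fused bicyclic: a five-membered ring of C3, N5, N2, N8 and N7 shares the C3-N7 bond with the oxygen-containing ring. The right-hand side has the new bond N7-N8, and no connection between two atoms is gone. C3-N5 rises to a double bond, and C3-N7 and N2-N5 drop to single bonds. The one changed group stands on the ring carbon bonded to N7: the chloro member bears chlorine there, the hydrogen member hydrogen. On each side that carbon is next to N7, an atom whose bonds change.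

Reactants and products keep the structures optimised at B3LYP-D3(BJ)/def2-SVP, at whichever level their energy is computed; two reaction energies within 1.0 kcal/mol of each other are too close to call; otherwise the more negative one is named as the lower; both reaction energies are defined alike: the difference between the reactant and the product, each at its lowest located minimum, with the left-hand side subtracted; what is compared throughout is the electronic reaction energy in the gas phase.

At B3LYP-D3(BJ)/def2-SVP, 15.4 kcal/mol is computed as the reaction energy of the hydrogen member, 19.4 kcal/mol as that of the chloro member, so that the hydrogen member lies 4.0 kcal/mol lower.

The hydrogen member's reaction energy at B3LYP-D3(BJ)/def2-TZVP amounts to 15.1 kcal/mol, the chloro member's to 19.1 kcal/mol; the difference comes to 4.0 kcal/mol, and the lower value belongs to the hydrogen member.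

The difference, the chloro member's reaction energy less the hydrogen member's, is what a formal exchange would cost or give: the chloro member's reaction forwards together with the hydrogen member's backwards.

Between B3LYP-D3(BJ)/def2-SVP and B3LYP-D3(BJ)/def2-TZVP the shifts in reaction energy are -0.3 kcal/mol for the hydrogen member, -0.3 kcal/mol for the chloro member; the difference is +4.0 kcal/mol both times: unchanged to the tenth.

The count for this class covers 447 pairs built from 391 reactions: this change of level shifts a reaction energy by 0.1 kcal/mol and the difference within a pair by 0.1 kcal/mol, median sizes; in eight pairs out of ten the difference changes by at most 0.3 kcal/mol; a lower member is named at B3LYP-D3(BJ)/def2-SVP in 162 pairs; at B3LYP-D3(BJ)/def2-TZVP that member stays lower in 153, gives way in none, and the call is too close in 9; this pair is one of the pairs counted for the class.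

For a pair of the class that was not counted, take the difference at B3LYP-D3(BJ)/def2-TZVP to be its value at B3LYP-D3(BJ)/def2-SVP: within 0.3 kcal/mol of that value eight times out of ten; the ranking is kept in 153 of 162 ranked pairs; single reaction energies are shifted no more than differences in this class: 0.1 kcal/mol against 0.1 kcal/mol in the median; the 0.3 kcal/mol reflects how the differences scatter, not how accurate either level is.

The rule holds exactly here: the difference is the same to the tenth at both settings; the ranking is the same both times: the hydrogen member lies lower at B3LYP-D3(BJ)/def2-SVP and at B3LYP-D3(BJ)/def2-TZVP.

How often such an estimate holds was counted on some computed cases of the class; for further cases it may hold less often.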